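`CC(=O)N(C)c1cn[c:5]([N:1]=[N+:2]=[N-:9])[n:8]c1`

A: In the reactant as drawn, the azide sits on C5, and N8 is the ring nitrogen right next to C5. The amide group sits on the ring carbon opposite C5. Here is the step: `CC(=O)N(C)c1cn[c:5]([N:1]=[N+:2]=[N-:9])[n:8]c1>>CC(=O)N(C)c1cn[c:5]2[n:1][n:2][n:9][n:8]2c1`.

B: Which bond is new?

A: N8-N9 forms, with N9 as the terminal azide nitrogen. The product as drawn carries a five-membered ring fused to the original ring.

A: The step drawn here, read from left to right, is an azide-tetrazole ring closure.

B: What would one expect from the structures alone?

A: The forecaster expected the azide to bend until N9 came within bonding distance of N8. It reasoned that the lone pair on N8 had to engage a terminal nitrogen of weak electrophilic character. The forecaster judged that nothing here would lower that cost unusually. It argued that the amide group on the remote carbon was only weakly coupled to N8.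

B: And the energy of the closed form?

A: The forecaster expected the closed form to lie below the azide. It reasoned that the new sigma bond and the new ring should outweigh what closure costs. It thought that mild donation from the amide group would favour the closed form. The forecaster reasoned that the missing solvent would keep the gap from being large.

B: How high is the saddle point?

A: Barriers are counted from the reactant at its lowest located minimum; unless something else is named they are given in electronic energy, in the gas phase, at ωB97M-V/def2-TZVP//B3LYP-D3(BJ)/def2-SVP. The calculation gives a barrier of 24.1 kcal/mol in electronic energy above the reactant at its lowest located minimum at ωB97M-V/def2-TZVP//B3LYP-D3(BJ)/def2-SVP in the gas phase.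

A: The blind forecast of 22.0 kcal/mol for the barrier in electronic energy above the reactant at its lowest located minimum at ωB97M-V/def2-TZVP//B3LYP-D3(BJ)/def2-SVP in the gas phase came out 2.1 kcal/mol too low.

B: What happens when we leave the bare electronic energy?

A: Zero-point energy comes first, with a barrier of 23.5 kcal/mol in electronic energy with zero-point energy above the reactant at its lowest located minimum at ωB97M-V/def2-TZVP//B3LYP-D3(BJ)/def2-SVP in the gas phase. Next stands a barrier of 22.9 kcal/mol in enthalpy above the reactant at its lowest located minimum at ωB97M-V/def2-TZVP//B3LYP-D3(BJ)/def2-SVP in the gas phase.

B: And the free energy?

A: The free energy of activation is the free-energy difference between the saddle point and the reactant, the quantity on which the rate constant of the step depends. The harmonic treatment yields a barrier of 24.4 kcal/mol in free energy (harmonic, 1 atm) above the reactant at its lowest located minimum at ωB97M-V/def2-TZVP//B3LYP-D3(BJ)/def2-SVP in the gas phase.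

B: And the low modes?

A: Their treatment after Grimme brings a barrier of 24.2 kcal/mol in free energy (low modes after Grimme, 1 atm) above the reactant at its lowest located minimum at ωB97M-V/def2-TZVP//B3LYP-D3(BJ)/def2-SVP in the gas phase.

B: What does the standard state do?

A: The harmonic treatment now yields a barrier of 24.4 kcal/mol in free energy (harmonic, 1 M) above the reactant at its lowest located minimum at ωB97M-V/def2-TZVP//B3LYP-D3(BJ)/def2-SVP in the gas phase. The treatment after Grimme yields a barrier of 24.2 kcal/mol in free energy (low modes after Grimme, 1 M) above the reactant at its lowest located minimum at ωB97M-V/def2-TZVP//B3LYP-D3(BJ)/def2-SVP in the gas phase.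

B: Is there a second starting point for the count?

A: There is, because the path has a minimum of its own at its reactant end. That zero yields a barrier of 24.1 kcal/mol in electronic energy above the minimum at the reactant end of the path at ωB97M-V/def2-TZVP//B3LYP-D3(BJ)/def2-SVP in the gas phase.

B: Where does the step lead?

A: The step has a 0.9 kcal/mol reaction energy in electronic energy between the minima at the two ends of the path at ωB97M-V/def2-TZVP//B3LYP-D3(BJ)/def2-SVP in the gas phase. It also has a 6.0 kcal/mol reaction energy in electronic energy between the minima at the two ends of the path at B3LYP-D3(BJ)/def2-SVP in the gas phase. The calculation shows a 1.0 kcal/mol reaction energy in electronic energy between the separate, relaxed molecules of the two sides at ωB97M-V/def2-TZVP//B3LYP-D3(BJ)/def2-SVP in the gas phase.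

A: The blind forecast of -5.0 kcal/mol for the reaction energy in electronic energy between the separate, relaxed molecules of the two sides at ωB97M-V/def2-TZVP//B3LYP-D3(BJ)/def2-SVP in the gas phase came out 6.0 kcal/mol too low.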